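Bonds to make and break in `CC(C)[C:3]1=[C:7](Cl)[CH2:1][C:9](=[O:5])[CH2:6]1>>CC(C)[C:3]([C:7](Cl)=[CH2:1])=[CH2:6].[C-:9]#[O+:5]`: C1-C9, C6-C9, C1-C7, C3-C6, C9-O5 and C7-C3, six to keep track of. As drawn, from left to right, this step is a cheletropic loss of carbon monoxide from a cyclic ketone to a diene.

The reactant is built on an all-carbon, five-membered ring. Going round it: C3, C7, C1, C9, C6, and back to C3. It holds two double bonds as drawn, C7-C3 inside the ring and C9-O5 on it, with O5 as the ketone oxygen on C9. C3 bears an isopropyl group and C7 bears a chlorine atom, so both alkene carbons are fully substituted and carry no hydrogen. C1 and C6 are methylene carbons with two hydrogens each. C1 stands between C7 and C9, and C6 stands between C3 and C9.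

Now the changes. C1-C9 breaks and C6-C9 breaks. Both are single bonds from a methylene carbon to the ketone carbon, and they are the only two ring bonds at C9, so C9 keeps O5 as its one partner. C9-O5 rises to a triple bond, drawn with a formal minus on C9 and a formal plus on O5. C1-C7 rises to a double bond, C3-C6 rises to a double bond, and C7-C3 drops to a single bond. These four were all present in the reactant, and each changes its order; no bond forms between atoms that started unbonded.

The ring is gone: the new molecule is an open chain with C1 and C6 as its two methylene ends. The chlorine atom, the isopropyl group and every hydrogen keep the carbons they had in the reactant.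

In this class one molecule passes through the saddle point; level, geometries and harmonic frequencies: B3LYP-D3(BJ)/def2-SVP; an ideal gas, 298.15 K, 1 atm; barriers count from the reactant at its lowest located minimum. From electronic to Gibbs free energy a barrier adds three changes: zero-point energy, thermal enthalpy, and entropy times minus the temperature. 55.5 kcal/mol in electronic energy, 53.8 kcal/mol in free energy: a correction of -1.7 kcal/mol. Over 383 counted reactions of the class: a median of -3.0 kcal/mol, -3.6 kcal/mol to -2.4 kcal/mol for four in five; here it lies over that range. Taking 3.0 kcal/mol off the electronic barrier of each of these reactions gave the one in free energy to within 0.6 kcal/mol in at least four cases in five: the margin to keep. Here: 52.5 kcal/mol with the median correction, 53.8 kcal/mol by the calculation: 1.3 kcal/mol apart, outside the margin.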